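In `CC(=O)[N-:5][N+:2](C)=[CH2:4].COC(=O)[CH:8]=[CH2:9]>>COC(=O)[C@@H:8]1[CH2:4][N:2](C)[N:5](C(C)=O)[CH2:9]1`, an acetyl group sits on N5, a methyl group sits on the adjacent N2, and C4 is a methylene end. The step drawn here, read from left to right, is a 1,3-dipolar cycloaddition of an azomethine imine to an alkene.

The azomethine imine is the left-hand molecule, a chain of three atoms, C4, N2 and N5, with a double bond between C4 and N2, a formal positive charge on N2 and a formal negative charge on N5. The alkene is methyl acrylate: C8 bears the methoxycarbonyl group and one hydrogen, and C9 is a methylene end joined to C8 by the double bond. On the product side stands a single neutral molecule, a saturated ring of five atoms, three of them carbons and two of them nitrogens. Two bonds are new there: C4-C8 forms between the methylene end of the dipole and the substituted alkene carbon, and N5-C9 forms between the acylated nitrogen and the methylene end of the alkene. C4-N2 drops to a single bond. C8-C9 also drops to a single bond. In the product, C8 is a stereocentre, drawn with one defined configuration.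

The two levels differ in how the energy is computed, not in the structures: the geometries are those of B3LYP-D3(BJ)/def2-SVP; electronic energies in the gas phase are used throughout; a reaction energy is the difference between the separate, relaxed molecules of the two sides. For this step the calculation gives a reaction energy of -38.6 kcal/mol at B3LYP/def2-SVP and of -47.0 kcal/mol at B3LYP-D3(BJ)/def2-SVP; the shift is -8.4 kcal/mol. Among the 238 steps counted for this class, the shift has its median at -8.8 kcal/mol; -10.7 kcal/mol to -7.3 kcal/mol holds eight of ten; this step, one of those counted, lies inside that span. Given a further step of the class, its reaction energy at B3LYP/def2-SVP less 8.8 kcal/mol stands for the one at B3LYP-D3(BJ)/def2-SVP; 1.9 kcal/mol is the margin (how far that span reaches from its median); what the margin covers is the shift's spread among the counted steps, not the error of either level. Worked on this step, -38.6 kcal/mol less 8.8 kcal/mol makes -47.4 kcal/mol; at B3LYP-D3(BJ)/def2-SVP the calculation gives -47.0 kcal/mol, a gap of 0.4 kcal/mol, inside the margin.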